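The forecaster could see the structures and the bonds that change, and it could see no number of the calculation. The drawing was its whole evidence: `CO[C:6]1=[CH:8][C@@H:7](C)[O:2][C:3](=O)[CH2:1]1>>CO[C:6](/[CH:8]=[CH:7]/C)=[CH2:1].O=[C:3]=[O:2]`. As drawn, from left to right, this step is a retro-hetero-Diels-Alder loss of carbon dioxide from a 3,6-dihydro-2-pyranone to a diene. The ring on the left has six atoms. Going round it, C1 is bonded to C3, C3 to O2, O2 to C7, C7 to C8, C8 to C6 and C6 back to C1. C3 also carries the carbonyl oxygen, C7 carries a methyl group, and C6 carries a methoxy group and a double bond to C8. Two bonds break, C1-C3 and C7-O2. C1-C6 and C8-C7 rise to double bonds, C6-C8 drops to a single bond, and O2-C3 rises to a double bond in carbon dioxide.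

What can be inferred from that drawing alone? The forecaster reasoned that C7-O2 would stretch further than C1-C3. It thought that positive charge at C7 would spread onto C6 and onto the methoxy oxygen. It reasoned that C1 would join the diene only once the ring double bond had moved. Both bonds were expected to be stretched at the saddle point, with neither gone. The forecaster argued that two strong single bonds would have to break and that stabilization of the transition state would repay only part of that cost. It expected the methoxy group to ease the climb somewhat. It concluded that the step would need genuine heating. It judged that the release of so stable a small molecule would make the step strongly downhill. It inferred that the saddle point would be central.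

What has to be checked before any length can be trusted? The optimised structure has a single imaginary frequency of 280i cm-1. Does an intermediate lie on the way? The path runs in one stage.

Now the carbon-carbon bond. In the calculation, the path opens with C1-C3 measuring 1.52 Å at the reactant end of the path and comes to C1-C3 measuring 1.66 Å at the transition state. The forecast of 2.05 Å for C1-C3 was 0.39 Å too long.

And the carbon-oxygen bond? The optimised geometry shows C7-O2 measuring 1.44 Å at the reactant end of the path and C7-O2 measuring 2.19 Å at the transition state. The forecast of 2.20 Å for C7-O2 was 0.01 Å too long, which counts as a hit.

A length is one measure of a bond, and a sceptic wants a second one. Charges are IAO charges and bond orders are Wiberg bond orders in the IAO basis, at B3LYP-D3(BJ)/def2-SVP. The two breaking bonds show a C1-C3 bond order of 0.75 at the transition state and a C7-O2 bond order of 0.27. The three bonds bound for double-bond character carry a C1-C6 bond order of 1.13, a C8-C7 bond order of 1.46 and an O2-C3 bond order of 1.45. The drawn ring double bond has a C6-C8 bond order of 1.37.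

How far has each breaking bond come on that scale? C1-C3 stands at 22% of its change in bond order, and C7-O2 stands at 70% of its change in bond order. The two breaking bonds have made 46% of their change in bond order on average. The balance between the pair comes as a synchronicity of 0.47 at the transition state. What does the motion over the crest itself involve? Of the stretching of the two breaking bonds in the imaginary mode, C7-O2 makes up 81%. The blind forecast that the transition state would be central holds: the saddle point is central.

Only now does an energy have to enter, and its terms have to be fixed beforehand. Energies are given in free energy (low modes after Grimme, 1 M) at M06-2X/def2-TZVP//B3LYP-D3(BJ)/def2-SVP in the gas phase, unless something else is named, and a barrier is counted from the reactant at its lowest located minimum. The balance of the whole step comes out as a reaction energy in free energy (low modes after Grimme, 1 M) between the separate, relaxed molecules of the two sides at M06-2X/def2-TZVP//B3LYP-D3(BJ)/def2-SVP in the gas phase that comes to -11.0 kcal/mol.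

Does the surrounding medium move the crest? Going from the gas phase to the SMD (solvation model based on density) continuum model of toluene at B3LYP-D3(BJ)/def2-SVP, in electronic energy, lowers the barrier, counted from the reactant at its lowest located minimum, by 1.6 kcal/mol. Going from the gas phase to the SMD (solvation model based on density) continuum model of acetonitrile at B3LYP-D3(BJ)/def2-SVP, in electronic energy, lowers the barrier, counted from the reactant at its lowest located minimum, by 3.7 kcal/mol.

What remains is the height itself, and that has to be read across several levels. With the saddle point and the minima on both sides kept as optimised at B3LYP-D3(BJ)/def2-SVP, the barrier in free energy (low modes after Grimme, 1 M) above the reactant at its lowest located minimum in the gas phase comes to 27.3 kcal/mol at B3LYP-D3(BJ)/def2-SVP, 27.2 kcal/mol at B3LYP/6-31G(d), 29.6 kcal/mol at ωB97X-D/6-311+G(d,p), 33.7 kcal/mol at ωB97X-D/def2-SVP and 33.5 kcal/mol at M06-2X/def2-TZVP. The blind forecast of 33.0 kcal/mol for the barrier in free energy (low modes after Grimme, 1 M) above the reactant at its lowest located minimum at M06-2X/def2-TZVP//B3LYP-D3(BJ)/def2-SVP in the gas phase was 0.5 kcal/mol too low, which counts as a hit.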